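At the reactant end of the path, before any bond has started to change, the two partners are still separate molecules: the ketene `COC(C)=C=O` and the aldehyde `COC(C=O)OC`. With labels on the reacting atoms, the step is drawn as `CO[C:1](C)=[C:5]=O.COC(OC)[CH:7]=[O:4]>>COC(OC)[C@@H:7]1[C@@:1](C)(OC)[C:5](=O)[O:4]1`. The step drawn here, read from left to right, is a [2+2] cycloaddition of a ketene with a carbonyl compound to a beta-lactone.

Four atoms take part, two from each partner. In the ketene, C1 and C5 are joined by a double bond, and C5 carries a second double bond to an oxygen atom that bears no label. C5 has these two neighbours and bears no further group. C1 bears a methoxy group and a methyl group, and it has no hydrogen. In the aldehyde, C7 and O4 are joined by a double bond, and O4 has no other neighbour. C7 bears one hydrogen and a dimethoxymethyl group, whose carbon stands next to C7 and carries two methoxy groups.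

Two new bonds join the partners. The new bond C1-C7 links the ketene carbon that bears the methoxy and methyl groups to the aldehyde carbon. The new bond C5-O4 links the central ketene carbon to the aldehyde oxygen. In the same step, C1-C5 drops to a single bond, and C7-O4 drops to a single bond. No bond breaks outright, and no atom or group moves from one position to another.

The product contains a four-membered ring of three carbon atoms and one oxygen atom. In it, C1 is bonded to C5, C7, the methyl group and the methoxy group, and it carries no hydrogen. C7 is bonded to C1, O4, its hydrogen and the dimethoxymethyl group. C5 is bonded to C1 and O4 and keeps its double bond to the unlabelled oxygen, which now stands as the carbonyl oxygen of the lactone. O4 links C5 and C7. The product is drawn with a defined configuration at C1 and at C7, and each of these carbons bears four different groups there. All three methoxy groups of the reactants are still present in the product.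

Energies are electronic, at B3LYP-D3(BJ)/def2-SVP in the gas phase, counted from the complex of the two partners; how far a bond has come means the share made of its change in Wiberg bond order between the path's two ends. The barrier comes to 18.9 kcal/mol, the reaction energy to -36.2 kcal/mol. The saddle point in numbers: C1-C7 2.25 Å (bond order 0.27) and C5-O4 2.07 Å (bond order 0.26). At the saddle point the two forming bonds have come 26% of their way on the mean; its class, 342 steps computed alike, has a median of 34%, with eight of ten from 29% to 41%: this step lies under the lower end of that span. Of these steps the half with a reaction energy of -30.7 kcal/mol or under has its saddle points at a median of 32%, the other half at 36%: 4 points apart, the more downhill half the less far along, but step by step the tie is weak (a correlation of +0.33 between reaction energy and progress; under +0.50): in this class the two halves do not part clearly; this step is of the more downhill half. Its class beside two others computed alike, in the order of their median reaction energies; each gives that median and the median of how far the bonds have come at the saddle points: 120 steps of the kind an epoxidation of an alkene by a peracid (the Prilezhaev reaction): -52.6 kcal/mol, 28%; this step's own class, 342 steps: -30.7 kcal/mol, 34%; 45 steps of the kind a loss of dihydrogen from a cyclohexa-1,4-diene to an arene: -3.4 kcal/mol, 47%. In this step's class the bonds have come within 7 points of the class's median in eight of ten or more of the steps: so much to allow for on a next step of the class.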